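Question: for the rearrangement `CN(C)/[CH:1]=[CH:5]/[O:2][CH2:9]/[CH:4]=[CH:8]/C>>CN(C)[C@H:1]([C@H:8](C)[CH:4]=[CH2:9])[CH:5]=[O:2]`, how does the computed barrier differ between the levels applied to it?

Answer. Start with the reactant, `CN(C)/[CH:1]=[CH:5]/[O:2][CH2:9]/[CH:4]=[CH:8]/C`. O2 links two unsaturated arms. On one side it is bonded to C5, which is doubly bonded to C1, and C1 carries the dimethylamino group. On the other side it is bonded to the methylene carbon C9, which is joined to C4, and C4 is doubly bonded to C8, which carries a methyl group. C1 and C8 are therefore the two ends of a chain of six atoms running through C5, O2, C9 and C4.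

In the product, `CN(C)[C@H:1]([C@H:8](C)[CH:4]=[CH2:9])[CH:5]=[O:2]`, these ends are joined. C1-C8 forms and O2-C9 breaks. C5-O2 rises to a double bond, giving the aldehyde group, and C9-C4 rises to a double bond, giving the vinyl group. C1-C5 drops to a single bond, and C4-C8 drops to a single bond. C1 and C8 both become stereocentres, C1 still holding the dimethylamino group and C8 its methyl group. At the saddle point the reacting atoms form a ring of six atoms, and its shape is a boat.

The saddle point and the minima on both sides were optimised at B3LYP-D3(BJ)/def2-SVP in the gas phase; each further level is a single point on those structures. How high is the barrier, and what happens to it on going from the level of the geometries to each of the others? As a convention for the energies, barriers are counted from the reactant at its lowest located minimum; unless something else is named they are given in electronic energy, in the gas phase, at B3LYP-D3(BJ)/def2-SVP.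

The shifts come before the barriers, starting with the two levels that differ from the level of the geometries in the basis set alone. Set against B3LYP-D3(BJ)/def2-SVP, B3LYP-D3(BJ)/6-31G(d)//B3LYP-D3(BJ)/def2-SVP moves the barrier, counted from the reactant at its lowest located minimum, by 0.9 kcal/mol, which counts as about the same, both in electronic energy in the gas phase. With the next basis set, set against B3LYP-D3(BJ)/def2-SVP, B3LYP-D3(BJ)/def2-TZVP//B3LYP-D3(BJ)/def2-SVP lowers the barrier, counted from the reactant at its lowest located minimum, by 1.6 kcal/mol, both in electronic energy in the gas phase. The remaining level keeps the basis set of the geometries, and here, set against B3LYP-D3(BJ)/def2-SVP, ωB97X-D/def2-SVP//B3LYP-D3(BJ)/def2-SVP raises the barrier, counted from the reactant at its lowest located minimum, by 9.0 kcal/mol, both in electronic energy in the gas phase.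

Now the barriers themselves, in the same order of levels: the barrier in electronic energy above the reactant at its lowest located minimum in the gas phase, always with the saddle point and the minima on both sides as optimised at B3LYP-D3(BJ)/def2-SVP, comes to 23.1 kcal/mol at B3LYP-D3(BJ)/def2-SVP, 22.2 kcal/mol at B3LYP-D3(BJ)/6-31G(d), 21.6 kcal/mol at B3LYP-D3(BJ)/def2-TZVP and 32.1 kcal/mol at ωB97X-D/def2-SVP. Outside that comparison, ωB97M-V/def2-TZVP, which benchmarks usually find more accurate, gives this step a barrier of 32.8 kcal/mol on the same geometries.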